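`CC[B:3](CC)[CH2:1]/[CH:4]=[CH:9]/OC(F)(F)F>>CC[B:3](CC)[C@@H:9](OC(F)(F)F)[CH:4]=[CH2:1]`

`CC[B:3](CC)[CH2:1]/[CH:4]=[CH:9]/c1ccoc1>>CC[B:3](CC)[C@@H:9](c1ccoc1)[CH:4]=[CH2:1]`

The pair shown is made of two reactions of a single class: from left to right as drawn, a 1,3-borotropic shift of an allylboron compound each time.

Same in both members: boron B3 with its two ethyl groups, and the three-carbon chain C1, C4, C9 that it is attached to. On the left-hand side of the trifluoromethoxy member and of the 3-furyl member, B3 is bonded to the methylene end C1, and C4 and C9 share a double bond. On the right-hand side, B3 is bonded to C9, and C1 is a terminal methylene. So the right-hand side has the new bond B3-C9, and B3-C1 is gone. C1-C4 rises to a double bond; C4-C9 drops to a single bond. The one thing changed from member to member is the group on C9. In the trifluoromethoxy member, an oxygen is bonded to C9 and carries a carbon with three fluorines. In the 3-furyl member, C9 is bonded to a five-membered ring with one oxygen, through a ring carbon that has no bond to that oxygen. On both sides of each reaction the group stands directly on C9, an atom whose bonds change.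

The four numbers rest on the structures optimised in the gas phase; the four reaction energies are electronic energies, computed at B3LYP-D3(BJ)/def2-SVP; one definition serves both members: right-hand side less left-hand side, taken between the reactant and the product, each at its lowest located minimum; lower means more negative or less positive, and a lower member is named only where the two differ by more than 1.0 kcal/mol.

The trifluoromethoxy member's reaction energy in the gas phase amounts to 0.5 kcal/mol, the 3-furyl member's to 6.4 kcal/mol; the two differ by 5.9 kcal/mol, with the trifluoromethoxy member the lower.

For the reaction energy in a conductor-like polarizable continuum model of acetonitrile the calculation returns -0.1 kcal/mol for the trifluoromethoxy member and 6.5 kcal/mol for the 3-furyl member: a difference of 6.6 kcal/mol, and the trifluoromethoxy member lies lower.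

The difference, the 3-furyl member's reaction energy less the trifluoromethoxy member's, is what a formal exchange would cost or give: the 3-furyl member's reaction forwards together with the trifluoromethoxy member's backwards.

Between the gas phase and the conductor-like model of acetonitrile the shifts in reaction energy are -0.6 kcal/mol for the trifluoromethoxy member, +0.1 kcal/mol for the 3-furyl member: the difference goes from +5.9 kcal/mol to +6.6 kcal/mol, a change of 0.7 kcal/mol.

For 88 pairs from 89 reactions of the class, one reaction energy shifts by 0.3 kcal/mol and a pair's difference by 0.4 kcal/mol (median sizes); in eight pairs out of ten the difference changes by 0.7 kcal/mol at most; a lower member can be named in the gas phase in 69 pairs: in the conductor-like model of acetonitrile the same member is lower in 68, the other in none, and the call is too close in 1; this pair is part of that count.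

If the pair is a new one of this class, take the difference in the conductor-like model of acetonitrile to be its value in the gas phase: within 0.7 kcal/mol of that value eight times out of ten; of the 69 ranked pairs the ranking survives in 68; in this class one reaction energy alone shifts no more than a difference changes: 0.3 kcal/mol against 0.4 kcal/mol in the median; the 0.7 kcal/mol reflects how the differences scatter, not how accurate the continuum model is.

Carried over unchanged, this pair's difference would be off by 0.7 kcal/mol, within the 0.7 kcal/mol allowed; the ranking is the same both times: the trifluoromethoxy member lies lower in the gas phase and in the conductor-like model of acetonitrile.

How often such an estimate holds was counted on some computed cases of the class; for further cases it may hold less often.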